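In `CCC[C:7]#[N+:9][S-:3].CS[CH:6]=[CH2:2]>>CCC[C:7]1=[N:9][S:3][C@H:6](SC)[CH2:2]1`, two bonds have to be made, C7-C2 and S3-C6, and none has to be broken outright. As drawn, from left to right, this step is a 1,3-dipolar cycloaddition of a nitrile sulfide to an alkene. The nitrile sulfide, `CCC[C:7]#[N+:9][S-:3]`, is a chain of three heavy atoms, C7, N9 and S3. C7 carries a propyl group and is joined by a triple bond to N9; N9 bears the formal positive charge and is singly bonded to S3, which bears the formal negative charge. The two ends of this chain are C7 and S3. The alkene, `CS[CH:6]=[CH2:2]`, is methyl vinyl sulfide. C2 is its unsubstituted methylene end, with two hydrogens; C6 bears one hydrogen and a methylsulfanyl group, attached through the sulfur of that group. This second sulfur and its methyl group take no part in the bond changes. The labels pair the atoms as follows: C7 of the nitrile sulfide joins the methylene end C2, and S3 joins the substituted carbon C6. C2-C6, a double bond in the alkene, drops to a single bond. C7-N9, a triple bond in the nitrile sulfide, is drawn as a double bond in the product. The product, `CCC[C:7]1=[N:9][S:3][C@H:6](SC)[CH2:2]1`, is a neutral five-membered ring of C7, N9, S3, C6 and C2, with no formal charge left on N9 or S3. In that ring C7 bears the propyl group, and C6, bonded to S3, is a stereocentre drawn with one configuration, bearing hydrogen and the methylsulfanyl group. Electronic energies in the gas phase, barriers from the complex of the two partners; both levels on geometries from B3LYP-D3(BJ)/def2-SVP. Counted from the separated molecules this step's barrier at M06-2X/def2-TZVP is 8.0 kcal/mol: the two first bind to a complex 8.7 kcal/mol below them, and it is from that complex that the climb to the saddle point starts; so the barriers here count from it. -0.6 kcal/mol: by so much this step's barrier moves from M06-2X/def2-TZVP, 16.7 kcal/mol, to ωB97M-V/def2-TZVP, 16.1 kcal/mol. In its class, 667 steps computed alike, the same change comes to -0.9 kcal/mol in the median and to between -1.5 kcal/mol and -0.3 kcal/mol in eight of ten: this step lies inside that span. What to allow for on a next step of this class computed alike: 0.6 kcal/mol around the barrier at M06-2X/def2-TZVP with the class's median added, as in eight of ten or more of these steps. For this step the sum is 15.8 kcal/mol and the barrier at ωB97M-V/def2-TZVP 16.1 kcal/mol: 0.3 kcal/mol apart, within the allowance; taken as it is, the barrier at M06-2X/def2-TZVP misses that at ωB97M-V/def2-TZVP by 0.6 kcal/mol; this step is itself among the 667 steps counted.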